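In `CCOC(=O)c1ccc[c:2](-[c:9]2[n:5][o:1][c:6](=O)[o:4]2)c1>>CCOC(=O)c1ccc[c:2]([N:5]=[C:9]=[O:4])c1.O=[C:6]=[O:1]` the bonds to make and to break are these: C2-N5 forms, and C2-C9, N5-O1 and C6-O4 break. The aryl carbon C2 starts out bonded to the ring carbon C9 and ends up bonded to the nitrogen N5. The five-membered ring of C9, N5, O1, C6 and O4 opens and leaves two molecules. One is the arene with the chain N5, C9, O4 on C2. The other is carbon dioxide, built from C6, O1 and the carbonyl oxygen on C6. C9-O4 rises to a double bond in the chain, and O1-C6 rises to a double bond in carbon dioxide. The ethyl ester group on the arene appears unchanged on the right.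

The step drawn here, read from left to right, is a loss of carbon dioxide from a dioxazolone to an isocyanate (the Lossen type).

At which level was the path located? The saddle point and the minima on both sides were optimised at B3LYP-D3(BJ)/def2-SVP, and every other level here is a single point on those geometries. What follows is electronic energy at B3LYP-D3(BJ)/def2-SVP in the gas phase wherever nothing else is named, with each barrier counted from the reactant at its lowest located minimum.

Two further levels stand beside that one: ωB97M-V/def2-TZVP and ωB97X-D/6-311+G(d,p). What does going to each of them do to the barrier of this one saddle point, and in which direction? And what becomes of the reaction energy of the step?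

For the first of the two, in electronic energy in the gas phase, the change from B3LYP-D3(BJ)/def2-SVP to ωB97M-V/def2-TZVP//B3LYP-D3(BJ)/def2-SVP raises the barrier, counted from the reactant at its lowest located minimum, by 2.7 kcal/mol. For the second, in electronic energy in the gas phase, the change from B3LYP-D3(BJ)/def2-SVP to ωB97X-D/6-311+G(d,p)//B3LYP-D3(BJ)/def2-SVP moves the barrier, counted from the reactant at its lowest located minimum, by 0.8 kcal/mol, which counts as about the same.

How high, then, are the barriers themselves? The barrier in electronic energy above the reactant at its lowest located minimum in the gas phase, always with the saddle point and the minima on both sides as optimised at B3LYP-D3(BJ)/def2-SVP, comes to 42.3 kcal/mol at B3LYP-D3(BJ)/def2-SVP, 45.0 kcal/mol at ωB97M-V/def2-TZVP and 43.2 kcal/mol at ωB97X-D/6-311+G(d,p).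

Now the reaction energies, taken in the same order of levels. The step has a reaction energy in electronic energy between the separate, relaxed molecules of the two sides at B3LYP-D3(BJ)/def2-SVP in the gas phase that comes to -41.2 kcal/mol. Next comes a reaction energy in electronic energy between the separate, relaxed molecules of the two sides at ωB97M-V/def2-TZVP//B3LYP-D3(BJ)/def2-SVP in the gas phase that comes to -38.1 kcal/mol. The last entry is a reaction energy in electronic energy between the separate, relaxed molecules of the two sides at ωB97X-D/6-311+G(d,p)//B3LYP-D3(BJ)/def2-SVP in the gas phase that comes to -44.5 kcal/mol.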